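`C/[N:3]=[N+:6](\C)[N-:9]C(=O)C(F)F.CC(=O)[C:8]#[CH:5]`

What barrier does this step have, and how far does that barrier differ when the same saddle point is taken through other surroundings?

Methyl groups sit on N3 and N6, a difluoroacetyl group sits on N9, an acetyl group sits on C8 and a hydrogen sits on C5, as the drawn reaction has it: `C/[N:3]=[N+:6](\C)[N-:9]C(=O)C(F)F.CC(=O)[C:8]#[CH:5]>>CC(=O)[C:8]1=[CH:5][N:3](C)[N:6](C)[N:9]1C(=O)C(F)F`. The nitrogens N3, N6 and N9 make an open chain. N3 and N6 are joined by a double bond, N6 and N9 by a single one, and N6 bears a formal positive charge while N9 bears a formal negative charge. N9 stands between N6 and the carbonyl carbon of the difluoroacetyl group, whose other neighbour carries the two fluorines. The second partner is a ketone with a terminal triple bond: C5 and C8 are its two alkyne carbons, and the carbonyl carbon of the acetyl group stands directly on C8.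

Now the product. Its drawing holds a ring of five atoms, running C8, C5, N3, N6, N9 and back to C8. Each end of the chain has taken one alkyne carbon: N3 is bonded to C5 and N9 to C8, while the middle atom N6 acquires no bond to carbon. The methyl-bearing end N3 meets the hydrogen-bearing C5, and the difluoroacetyl-bearing N9 meets the acetyl-bearing C8, so the two carbonyl groups stand on neighbouring ring atoms. The product carries no formal charges, each of the three nitrogens has three single bonds, and the one multiple bond of the ring lies between C5 and C8. At the saddle point the reacting atoms form a ring of five atoms.

No structure was relaxed in a solvent: each number there rests on single points at the gas-phase geometries and is set against the gas phase; energies are electronic, at B3LYP-D3(BJ)/def2-SVP, the barrier counted from the complex of the two partners; 0.5 kcal/mol or less counts as about the same. For this step the calculation gives a barrier of 13.4 kcal/mol in the gas phase. In acetonitrile the conductor-like model lowers the barrier by 0.4 kcal/mol and SMD lowers it by 0.6 kcal/mol: the first counts as about the same as in the gas phase. In toluene the conductor-like model lowers the barrier by 0.1 kcal/mol and SMD lowers it by 0.6 kcal/mol: the first counts as about the same as in the gas phase. In the conductor-like model the barrier comes out about the same in acetonitrile and in toluene: 0.3 kcal/mol apart. The charges are IAO charges. The labelled atoms are the three chain nitrogens N3, N6 and N9 and the two alkyne carbons C5 and C8; at them N3-C5 and N9-C8 form, N3-N6 drops to a single bond and C5-C8 drops to a double bond. The labelled atoms bear 0.21 e less charge, whatever its sign, at the transition state than at the reactant end of the path. Of every 100 steps computed alike whose labelled atoms bear over 0.10 e less charge, signs aside, at the transition state, acetonitrile in the conductor-like model lowers the barrier in 31, leaves it about the same in 36 and raises it in 33: this step is one of the 36 with about the same barrier; in SMD acetonitrile lowers this step's barrier.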